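In `CC(C)(C)[NH:7][CH3:1].[O:5]=[CH2:9]>>CC(C)(C)[NH:7][CH2:9][O:5][CH3:1]`, the bonds that have to be made are C9-N7 and C1-O5, and the bond that has to be broken is C1-N7. Its class: steps of two public data sets, computed anew, in which bonds between the same elements form, break and change their order in the same pattern.

What are the two molecules? One is a secondary amine. Its nitrogen N7 bears one hydrogen, a tert-butyl group and the methyl group whose carbon is C1. The other is formaldehyde: C9 bears two hydrogens and is double-bonded to O5, and O5 bears nothing else. No atom in either molecule carries a formal charge.

What happens to the methyl group? C1 stands on N7 in the amine, and it has to reach O5. C1-N7 breaks and C1-O5 forms, in one step, and the three hydrogens on C1 stay on that carbon.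

What happens to formaldehyde? C9 takes up the nitrogen: C9-N7 forms. C9-O5 drops to a single bond, and both hydrogens stay on C9.

What stays untouched at the nitrogen? The hydrogen on N7 and the tert-butyl group stand as drawn on both sides, and no bond inside the tert-butyl group changes.

How are the reacting atoms linked at the saddle point? N7, C1, O5 and C9 form a ring of four atoms, with C1 between N7 and O5, and C9 between O5 and N7.

What is new in the product? C9, now a methylene carbon, links N7 to O5, and O5, now an ether oxygen, bears C1.

Both barriers are electronic energies in the gas phase, counted from the separated molecules, on geometries from B3LYP-D3(BJ)/def2-SVP. Between B3LYP/def2-SVP and B3LYP-D3(BJ)/def2-SVP this step's barrier moves by -5.0 kcal/mol: from 60.4 kcal/mol to 55.4 kcal/mol. Among the 121 steps of its class computed alike the median move is -5.4 kcal/mol; between -7.3 kcal/mol and -4.1 kcal/mol lie eight of ten: this step lies inside that span. The barrier at B3LYP/def2-SVP with the class's median added came within 1.9 kcal/mol of the barrier at B3LYP-D3(BJ)/def2-SVP in eight of ten or more of these steps: allow for as much on a next step of the class. For this step the sum is 55.0 kcal/mol and the barrier at B3LYP-D3(BJ)/def2-SVP 55.4 kcal/mol: 0.4 kcal/mol apart, within the allowance; without the median added the miss is 5.0 kcal/mol; this step is itself among the 121 steps counted.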